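What is the barrier of the step `C[C@@H:2]1[O:8][C:4](=O)[CH2:5][CH:6]=[C:7]1c1ccc(Cl)cc1>>C/[CH:2]=[C:7](/c1ccc(Cl)cc1)[CH:6]=[CH2:5].O=[C:4]=[O:8]`, and how does its value depend on the starting point of the count, the level of theory and the medium?

C2 carries a methyl group and is bonded to the ring oxygen O8 and to C7. C7 bears the para-chlorophenyl group and is doubly bonded to C6. C6 is bonded to the methylene carbon C5, and C5 is bonded to the carbonyl carbon C4. C4 is also bonded to O8. The ring of the reactant has six atoms. Across the arrow, C5-C4 and C2-O8 break. C5-C6, C7-C2 and O8-C4 each rise to a double bond, and C6-C7 drops to a single bond. The products are carbon dioxide and a diene that still carries the methyl and para-chlorophenyl groups. The step drawn here, read from left to right, is a retro-hetero-Diels-Alder loss of carbon dioxide from a 3,6-dihydro-2-pyranone to a diene.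

The forecaster reasoned that the para-chlorophenyl group on C7 would help by stabilising the conjugation of the developing diene. The forecaster reasoned that the methyl group on C2 would stabilise partial positive character at C2-O8. The chlorine was thought to change little. The forecaster expected these groups to bring the barrier down. The forecaster reasoned that carbon dioxide would be a very stable product. It expected the new pi bonds and the extra conjugation to make the step clearly exothermic.

Turning to the energies, barriers are counted from the reactant at its lowest located minimum; unless something else is named they are given in electronic energy, in the gas phase, at ωB97M-V/def2-TZVP//B3LYP-D3(BJ)/def2-SVP. The step has a barrier in electronic energy above the reactant at its lowest located minimum at ωB97M-V/def2-TZVP//B3LYP-D3(BJ)/def2-SVP in the gas phase that comes to 50.6 kcal/mol. The blind forecast of 35.0 kcal/mol for the barrier in electronic energy above the reactant at its lowest located minimum at ωB97M-V/def2-TZVP//B3LYP-D3(BJ)/def2-SVP in the gas phase lies 15.6 kcal/mol under the calculated value.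

A second starting point is the minimum at the reactant end of the path. From there the calculation gives a barrier in electronic energy above the minimum at the reactant end of the path at ωB97M-V/def2-TZVP//B3LYP-D3(BJ)/def2-SVP in the gas phase that comes to 50.6 kcal/mol.

The level of theory is the next thing to vary. Keeping the structures of the saddle point and of the minima on both sides as B3LYP-D3(BJ)/def2-SVP gave them, the barrier in electronic energy above the reactant at its lowest located minimum in the gas phase is 44.8 kcal/mol at B3LYP-D3(BJ)/def2-SVP, 44.6 kcal/mol at B3LYP/6-31G(d), 51.6 kcal/mol at M06-2X/def2-TZVP, 47.8 kcal/mol at PBE0-D3(BJ)/def2-TZVP and 50.6 kcal/mol at ωB97M-V/def2-TZVP. Each of the other levels can be set against the one that supplied the geometries. In electronic energy in the gas phase, the change from B3LYP-D3(BJ)/def2-SVP to B3LYP/6-31G(d)//B3LYP-D3(BJ)/def2-SVP moves the barrier, counted from the reactant at its lowest located minimum, by 0.2 kcal/mol, which counts as about the same. Then, in electronic energy in the gas phase, the change from B3LYP-D3(BJ)/def2-SVP to PBE0-D3(BJ)/def2-TZVP//B3LYP-D3(BJ)/def2-SVP raises the barrier, counted from the reactant at its lowest located minimum, by 3.0 kcal/mol. Last, in electronic energy in the gas phase, the change from B3LYP-D3(BJ)/def2-SVP to M06-2X/def2-TZVP//B3LYP-D3(BJ)/def2-SVP raises the barrier, counted from the reactant at its lowest located minimum, by 6.8 kcal/mol.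

The medium comes at the end, and acetonitrile is the first solvent to try. Going from the gas phase to a conductor-like polarizable continuum model of acetonitrile at B3LYP-D3(BJ)/def2-SVP, in electronic energy, lowers the barrier, counted from the reactant at its lowest located minimum, by 1.8 kcal/mol. Likewise, going from the gas phase to the SMD (solvation model based on density) continuum model of acetonitrile at B3LYP-D3(BJ)/def2-SVP, in electronic energy, lowers the barrier, counted from the reactant at its lowest located minimum, by 1.4 kcal/mol. Toluene is the second solvent. Going from the gas phase to a conductor-like polarizable continuum model of toluene at B3LYP-D3(BJ)/def2-SVP, in electronic energy, moves the barrier, counted from the reactant at its lowest located minimum, by 0.9 kcal/mol, which counts as about the same. In the same way, going from the gas phase to the SMD (solvation model based on density) continuum model of toluene at B3LYP-D3(BJ)/def2-SVP, in electronic energy, moves the barrier, counted from the reactant at its lowest located minimum, by 0.6 kcal/mol, which counts as about the same.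

The step ends on a reaction energy in electronic energy between the minima at the two ends of the path at ωB97M-V/def2-TZVP//B3LYP-D3(BJ)/def2-SVP in the gas phase that comes to 3.3 kcal/mol. The same path has a reaction energy in electronic energy between the minima at the two ends of the path at B3LYP-D3(BJ)/def2-SVP in the gas phase that comes to 2.7 kcal/mol. The two sides show a reaction energy in electronic energy between the separate, relaxed molecules of the two sides at ωB97M-V/def2-TZVP//B3LYP-D3(BJ)/def2-SVP in the gas phase that comes to 5.0 kcal/mol. The blind forecast of -20.0 kcal/mol for the reaction energy in electronic energy between the separate, relaxed molecules of the two sides at ωB97M-V/def2-TZVP//B3LYP-D3(BJ)/def2-SVP in the gas phase lies 25.0 kcal/mol under the calculated value.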